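In `c1cc(/[CH:5]=[CH:9]\[CH2:6][O:2][C:8]#[N:7])ccn1` a 4-pyridyl group sits on C5, and in `CC(C)O/[CH:5]=[CH:9]\[CH2:6][O:2][C:8]#[N:7]` an isopropoxy group sits on that same atom. In both molecules C5 is double-bonded to C9, C9 is joined to C6, C6 to O2, O2 to C8, and C8 is triple-bonded to N7. The reaction of the 4-pyridyl member is written `c1cc(/[CH:5]=[CH:9]\[CH2:6][O:2][C:8]#[N:7])ccn1>>c1cc([C@@H:5]([N:7]=[C:8]=[O:2])[CH:9]=[CH2:6])ccn1`. N7-C5 forms and O2-C6 breaks. C5-C9 drops to a single bond and N7-C8 to a double bond, while C6-C9 and C8-O2 each rise to a double bond. The varied group thus stands directly on an atom that gains a bond.

From the structures one would expect cation-like character to gather on the allyl fragment, above all at C5. The forecaster reasoned that the oxygen lone pair of the isopropoxy group should donate into the empty orbital developing at C5. The forecaster argued that the 4-pyridyl group should lose its conjugation with the alkene as C5 pyramidalizes. The ring was expected to offer only weak stabilization of positive charge at C5. The forecaster expected the isopropoxy member to have the lower barrier and guessed a size for the gap between the two.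

Unless something else is named, an energy here is an electronic energy at ωB97M-V/def2-TZVP on geometries from B3LYP-D3(BJ)/def2-SVP in the gas phase and a barrier is counted from the reactant at its lowest located minimum. Taking the order of the two barriers, the blind forecast that the isopropoxy member would have the lower barrier holds: the barrier in electronic energy above the reactant at its lowest located minimum at ωB97M-V/def2-TZVP//B3LYP-D3(BJ)/def2-SVP in the gas phase for the isopropoxy member, 13.1 kcal/mol, is lower than that for the 4-pyridyl member, 20.1 kcal/mol. The blind forecast of 3.0 kcal/mol for the gap by which the isopropoxy member would lie below the other, both barriers taken in electronic energy above the reactant at its lowest located minimum at ωB97M-V/def2-TZVP//B3LYP-D3(BJ)/def2-SVP in the gas phase, came out 4.0 kcal/mol too small. In the calculation, the barrier in electronic energy above the reactant at its lowest located minimum at ωB97M-V/def2-TZVP//B3LYP-D3(BJ)/def2-SVP in the gas phase of the 4-pyridyl member lies 7.0 kcal/mol above that of the isopropoxy member.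

Next come the two transition states. By bond order is meant the Wiberg bond order in the IAO basis, by charge the IAO charge, at B3LYP-D3(BJ)/def2-SVP. At C5, the atom that bears the varied group, the charge on C5 at the transition state of the isopropoxy member, 0.19 e, is more positive than that at the transition state of the 4-pyridyl member, -0.01 e. Turning to the two bonds drawn as forming and breaking, at the transition state of the isopropoxy member, O2-C6 is further along than N7-C5; O2-C6 is further along than N7-C5 at the transition state of the 4-pyridyl member. The transition state is early in both members, and the two members are about the same in the mean share of their change in bond order that the two forming and breaking bonds have made and the charge on C6, all at the transition state. As for how evenly the bonds change, the synchronicity at the transition state of the isopropoxy member, 0.26, is smaller than that at the transition state of the 4-pyridyl member, 0.41. At the oxygen of the departing cyanate group, the charge on O2 at the transition state of the 4-pyridyl member, -0.38 e, is more positive than that at the transition state of the isopropoxy member, -0.41 e.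

The 4-pyridyl member ends at `[CH2:6]=[CH:9][C@H:5]([N:7]=[C:8]=[O:2])c1ccncc1` and the isopropoxy member at `[CH2:6]=[CH:9][C@@H:5]([N:7]=[C:8]=[O:2])OC(C)C`. Over the whole step, the reaction energy in electronic energy between the reactant and the product, each at its lowest located minimum at ωB97M-V/def2-TZVP//B3LYP-D3(BJ)/def2-SVP in the gas phase for the 4-pyridyl member, -25.4 kcal/mol, is lower than that for the isopropoxy member, -23.0 kcal/mol. At N7, the nitrogen of the new bond, the charge on N7 at the transition state of the 4-pyridyl member, -0.42 e, is more positive than that at the transition state of the isopropoxy member, -0.46 e. Does the charge on N7 go along with the barrier in this pair?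

In this pair the lower barrier in electronic energy above the reactant at its lowest located minimum at ωB97M-V/def2-TZVP//B3LYP-D3(BJ)/def2-SVP in the gas phase goes with the more negative charge on N7 at the transition state.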